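`O[C@@H:7]1[CH2:3][O:4][CH2:5][CH2:6]1`

On seeing the structures, the forecaster pictured a cyclic array of six atoms, H6, C6, C7, C3, O4 and C5, in which a hydrogen should shift from one carbon to another while a small carbonyl fragment departs. The reactant is `O[C@H:7]1[CH2:6][CH2:5][O:4][CH2:3]1`, a five-membered ring holding one oxygen atom and bearing a hydroxyl group on C7; the products are `C/C=C\O` and `C=O`. With labels the step is `O[C@@H:7]1[CH2:3][O:4][CH2:5][CH2:6]1>>O/[CH:7]=[CH:6]\[CH3:5].[O:4]=[CH2:3]`. As drawn, C6-H6 breaks, C7-C3 breaks and C5-O4 breaks, while C5-H6 forms. C7-C6 rises to a double bond, and O4-C3 rises to a double bond.

The forecaster reasoned that a hydrogen held by carbon would be transferred with poor assistance, and that two strong ring bonds would have to be stretched as well. It thought that the hydroxyl group on C7 should help, since its lone pair was expected to stabilise the developing double bond next to it. The forecaster judged the carbonyl oxygen to be a favourable terminus, but it held that the carbon-oxygen bond to be given up would be strong. The barrier was therefore expected to be high. For the geometry, the forecaster expected the hydrogen to sit roughly equally between its two carbons, with the new bond to C5 still stretched. It expected the ring carbon-oxygen bond to be substantially elongated. The forecaster argued that bond making and bond breaking would balance, so the transition state should be central.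

Now the geometry from the calculation. The reactant has C6-H6 at 1.10 Å in the reactant as the data set optimised it and C5-O4 at 1.44 Å. The saddle point shows C5-H6 at 1.37 Å and C6-H6 at 1.30 Å and C7-C3 at 1.78 Å and C5-O4 at 2.54 Å at the transition state, and it carries a single imaginary frequency of 1223i cm-1. For the hydrogen between its two carbons, C6-H6 at the transition state, 1.30 Å, is shorter than C5-H6, 1.37 Å.

The extent of change in each bond needs a definition: by bond order is meant the Wiberg bond order in the IAO basis, by charge the IAO charge, at B3LYP-D3(BJ)/def2-SVP on the data set's geometries. On the two bonds to hydrogen: C5-H6 has made 46% of its change in bond order at the transition state, and C6-H6 has made 51% of its change in bond order. On the two ring bonds: C7-C3 has made 34% of its change in bond order, and C5-O4 has made 77% of its change in bond order. The calculation also finds that C5-O4 is further along than C7-C3 at the transition state. For the set as a whole, the four forming and breaking bonds have made 52% of their change in bond order on average at the transition state, and the calculation gives a synchronicity of 0.84 at the transition state. The charge on the departing oxygen is -0.41 e on O4 in the reactant as the data set optimised it and -0.57 e on O4 at the transition state.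

The energies need their convention: energies are given in electronic energy with zero-point energy at B97-D3/def2-mSVP in the gas phase, unless something else is named, and a barrier is counted from the reactant as the data set optimised it. The energies at B97-D3/def2-mSVP are those of the data set of Grambow, Pattanaik and Green; the set checked that the motion of the imaginary mode fits the bonds that change and reports no path followed down from the saddle point; bond orders, charges and any energy named at B3LYP-D3(BJ)/def2-SVP are ours, on the data set's geometries. The calculation gives a barrier of 73.1 kcal/mol in electronic energy with zero-point energy at B97-D3/def2-mSVP in the gas phase (above the reactant as the data set optimised it). Between the two sides it gives a reaction energy of 7.7 kcal/mol in electronic energy with zero-point energy at B97-D3/def2-mSVP in the gas phase (between the two sides as the data set optimised them). For the back reaction it gives a reverse barrier of 65.4 kcal/mol in electronic energy with zero-point energy at B97-D3/def2-mSVP in the gas phase (above the products as the data set optimised them together, as one complex).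

The verdicts can now be taken item by item. On the height of the barrier: the blind forecast of 58.0 kcal/mol for the barrier in electronic energy with zero-point energy at B97-D3/def2-mSVP in the gas phase (above the reactant as the data set optimised it) came out 15.1 kcal/mol too low. On the place of the saddle point between the two sides: the blind forecast that the transition state would be central holds: the saddle point is central. On the forming bond to hydrogen: the blind forecast of 1.42 Å for C5-H6 at the transition state came out 0.05 Å too long, which counts as a hit. On the ring carbon-oxygen bond: the forecast of 2.05 Å for C5-O4 came out 0.49 Å too short.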